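Notes to self, reading the drawing before anything else: `Oc1c(cc2oc3c(c4O/C(C(=O)c4c(OC[CH:4]=[CH2:6])[c:9]3)=C\c3ccccc3)c2c1)O>>C(/c1ccccc1)=C1\C(c2c(c3c4c(oc3[c:9]3[CH2:6][CH:4]COc32)cc(O)c(O)c4)O1)=O`. C9 is the radical carbon, a ring carbon of the aromatic core with no hydrogen on it. One neighbour of C9 carries the allyl ether oxygen; the other neighbour is bonded to a ring oxygen. C6 is the terminal methylene of the allyl group, doubly bonded to C4, and C4 carries one hydrogen and the methylene attached to the ether oxygen.

No bond breaks as drawn. C6-C9 forms and C6-C4 becomes single. The unpaired electron sits on C9 in the reactant and on C4 in the product. In kind, the step is a closure of a six-membered ring by an aryl radical at an allyl group.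

What is open: how long is the forming bond at the transition state, and how far has the double bond stretched there? What is the barrier, and where does the step finish?

The saddle point shows C6-C9 at 2.34 Å at the saddle and C6-C4 measuring 1.35 Å at the saddle. On the two sides stand C6-C4 measuring 1.32 Å at the reactant end and C6-C4 measuring 1.48 Å at the product end. The closed ring has C6-C9 measuring 1.51 Å at the path's product end.

Now the energies. For these, the measure is gas-phase electronic energy, from the minimum on the reactant side. Energies and coordinates were obtained with a neural network potential, OrbMol v2. How high is the climb? The calculation shows a barrier of 3.8 kcal/mol. And the balance of the whole step? It comes with a -42.0 kcal/mol reaction energy from the first minimum to the last. A single initial conformer stands behind the barrier. The potential was built to copy ωB97M-V in def2-TZVPD.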